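The reactant `[CH3:5][C@@H:2]1[O:4]C[C@H](C)[O:9]1` is a five-membered ring that holds two oxygen atoms. Between these oxygens, O4 and O9, sits the carbon C2, which carries a hydrogen, H2, and a methyl group whose carbon is C5. A second methyl group stands on another ring carbon and takes no part in the bond changes. With labels the step is written `C[C@H]1C[O:4][C@@H:2]([CH3:5])[O:9]1>>C[C@H]1C[O+:4]=[C-:2][O:9]1.[CH4:5]`. Two bonds break, C2-H2 and C2-C5, and one bond forms, C5-H2. The hydrogen and the methyl group therefore leave the same carbon as methane, `[CH4:5]`. The ring remains as `C[C@H]1C[O+:4]=[C-:2][O:9]1`, in which C2 keeps only its two oxygen neighbours. As drawn, O4-C2 rises to a double bond, with a positive formal charge on O4 and a negative one on C2. Of the named atoms, C2, C5 and H2 make up a three-membered ring at the transition state, and the two oxygens lie outside it.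

From the structures alone, the forecaster reasoned that cutting a carbon-carbon bond and leaving a two-coordinate carbon should be costly. It reasoned that the lone pairs of the two oxygens would soften that cost, and that the barrier would still be set mainly by these two demands. The forecaster judged the ring fragment to be a high-lying species, so the transition state was expected to look like the products. The forecaster thought that the methyl group would have to swing outward to present its carbon to the hydrogen, so the bond to the methyl carbon was expected to loosen ahead of the bond to hydrogen. The forecaster pictured no plausible resting point between the two ends, so a single pass over one saddle was expected.

Two conventions are needed to follow the path: what follows is electronic energy at B3LYP-D3(BJ)/def2-SVP in the gas phase wherever nothing else is named, with each barrier counted from the minimum at the reactant end of the path, and the bond orders are of Wiberg's kind, in the IAO basis. The place to look at the reactant end is the triangle of C2, C5 and H2, and in particular the distance from the methyl carbon to the hydrogen it is to receive. 5% into the stretch of the path in which the bonds change, the electronic energy at B3LYP-D3(BJ)/def2-SVP in the gas phase stands at 36.9 kcal/mol above the minimum at the reactant end of the path; C5-H2 is 2.42 Å long (bond order 0.00), C2-H2 is 1.10 Å long (0.93), C2-C5 is 2.05 Å long (0.82). The next question is where on this stretch the top of the path stands. The transition state lies at 41% of the stretch of the path in which the bonds change. Regarding its position, the blind forecast that the transition state would be late does not hold: judged by how far the bond changes have come, the transition state is early. At that point C2-C5 is further along than C2-H2 at the transition state, and C2-C5 is further along than C5-H2 at the transition state. For the two bonds that break, the halfway marks can be set side by side: C2-C5 reaches half of its change at 46% of the stretch of the path in which the bonds change, and C2-H2 reaches half of its change at 52% of that stretch. Now the sequence. The blind forecast that C2-C5 would change before C2-H2 along the path has the numbers leaning in its favour: they put C2-C5 ahead, though not by enough on every measure for a firm call. What remains to inspect is the product end, where methane and the ring fragment are to be found as separate units. 99% into the stretch of the path in which the bonds change, the electronic energy at B3LYP-D3(BJ)/def2-SVP in the gas phase stands at 43.2 kcal/mol above the minimum at the reactant end of the path; C5-H2 is 1.09 Å long (bond order 0.91), C2-H2 is 1.97 Å long (0.05), C2-C5 is 2.76 Å long (0.05). The blind forecast that the path would run in one stage holds: along the path the bonds change in one stage. How high is the top? The calculation finds a 79.9 kcal/mol barrier in electronic energy above the minimum at the reactant end of the path at B3LYP-D3(BJ)/def2-SVP in the gas phase. A single-point energy on the same geometries yields an 85.8 kcal/mol barrier in electronic energy above the minimum at the reactant end of the path at ωB97M-V/def2-TZVP//B3LYP-D3(BJ)/def2-SVP in the gas phase. As to the height, the blind forecast of 82.0 kcal/mol for the barrier in electronic energy above the minimum at the reactant end of the path at B3LYP-D3(BJ)/def2-SVP in the gas phase was 2.1 kcal/mol too high.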